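How high is the barrier when this azide adds to this alkene, and how far does that number depend on the level of theory?

Start with the reaction as drawn: `COC[N:3]=[N+:1]=[N-:2].CC(=O)N[C:5](C)=[CH2:4]>>COC[N:3]1[N:1]=[N:2][C@@:5](C)(NC(C)=O)[CH2:4]1`

On the azide, N3 carries a methoxymethyl group, N1 stands between N3 and N2, and N2 is the open end of the nitrogen chain. On the alkene, C4 is a bare methylene end, while C5 carries a methyl group and the nitrogen of an acetamide group. The step drawn here, read from left to right, is a 1,3-dipolar cycloaddition of an azide to an alkene.

N3-C4 forms, N2-C5 forms, and these two new bonds close a ring of five atoms in the product: N3, N1, N2, C5 and C4. N3-N1 drops to a single bond. C4-C5 drops to a single bond too. At the saddle point the reacting atoms form a ring of five atoms.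

The saddle point and the minima on both sides of it were optimised at B3LYP-D3(BJ)/def2-SVP, and every other level here is a single point on those geometries. So two questions stand open. How high does the saddle point lie? How far does that number differ from level to level?

Unless something else is named, an energy here is an electronic energy at B3LYP-D3(BJ)/def2-SVP in the gas phase and a barrier is counted from the complex of the two partners. For this step the calculation finds a barrier of 21.9 kcal/mol in electronic energy above the complex of the two partners at B3LYP-D3(BJ)/def2-SVP in the gas phase. The complete step carries a reaction energy that comes to -19.1 kcal/mol in electronic energy between the minima at the two ends of the path at B3LYP-D3(BJ)/def2-SVP in the gas phase.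

Now keep those geometries and change the level. The first single point to take is B3LYP/6-31G(d). Here the step has a barrier of 23.4 kcal/mol in electronic energy above the complex of the two partners at B3LYP/6-31G(d)//B3LYP-D3(BJ)/def2-SVP in the gas phase. Its energy balance is a reaction energy that comes to -17.7 kcal/mol in electronic energy between the minima at the two ends of the path at B3LYP/6-31G(d)//B3LYP-D3(BJ)/def2-SVP in the gas phase. In electronic energy in the gas phase, the change from B3LYP-D3(BJ)/def2-SVP to B3LYP/6-31G(d)//B3LYP-D3(BJ)/def2-SVP raises the barrier, counted from the complex of the two partners, by 1.5 kcal/mol.

The next single point, M06-2X/6-31G(d), keeps that basis set and takes another functional. This calculation yields a barrier of 25.6 kcal/mol in electronic energy above the complex of the two partners at M06-2X/6-31G(d)//B3LYP-D3(BJ)/def2-SVP in the gas phase. For the balance of the step it yields a reaction energy that comes to -27.5 kcal/mol in electronic energy between the minima at the two ends of the path at M06-2X/6-31G(d)//B3LYP-D3(BJ)/def2-SVP in the gas phase. In electronic energy in the gas phase, the change from B3LYP-D3(BJ)/def2-SVP to M06-2X/6-31G(d)//B3LYP-D3(BJ)/def2-SVP raises the barrier, counted from the complex of the two partners, by 3.7 kcal/mol.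

The remaining single point changes both functional and basis set. On the same structures it comes out with a barrier of 27.2 kcal/mol in electronic energy above the complex of the two partners at ωB97M-V/def2-TZVP//B3LYP-D3(BJ)/def2-SVP in the gas phase. The step's balance there is a reaction energy that comes to -24.8 kcal/mol in electronic energy between the minima at the two ends of the path at ωB97M-V/def2-TZVP//B3LYP-D3(BJ)/def2-SVP in the gas phase. In electronic energy in the gas phase, the change from B3LYP-D3(BJ)/def2-SVP to ωB97M-V/def2-TZVP//B3LYP-D3(BJ)/def2-SVP raises the barrier, counted from the complex of the two partners, by 5.3 kcal/mol.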